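Student: Which bonds change when this ether rearranges, and how high is the barrier?

Tutor: Start with what is drawn: `C1CC([C:4]([O:8][CH2:1][C:3]#[CH:7])=[CH2:9])C1>>C1CC([C:4](=[O:8])[CH2:9][CH:7]=[C:3]=[CH2:1])C1`. On the left, C4 carries three things: a cyclobutyl ring, the oxygen O8, and a terminal methylene C9 joined by a double bond. O8 links C4 to the methylene C1. C1 is joined to C3, and C3 is triply bonded to the terminal carbon C7. On the right, C4 is a ketone carbon with O8 as its carbonyl oxygen, and C9 is a methylene between C4 and C7. C7, C3 and C1 now form a chain of cumulated double bonds.

So one bond forms, C9-C7, and one breaks, O8-C1. Meanwhile C4-O8 rises to a double bond and C1-C3 rises to a double bond. C9-C4 drops to a single bond, and C3-C7 goes from triple to double. At the transition state, C9, C4, O8, C1, C3 and C7 form a ring of six atoms.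

The step drawn here, read from left to right, is a propargyl Claisen-type [3,3]-sigmatropic rearrangement to an allene.

What could one say from the structures alone? The forecaster reasoned that the path would run in one stage, through a single transition state with no intermediate. The forecaster expected O8-C1 to stretch while C9-C7 would still be long, and it reasoned that O8-C1 would change before C9-C7. The forecaster argued that the linear carbon C7 would have to bend, and that this should raise the barrier. The forecaster reasoned that the new ketone should make the step strongly exothermic, so that the transition state should lie early.

Now to the calculation. Barriers are counted from the minimum at the reactant end of the path; unless something else is named they are given in electronic energy, in the gas phase, at B3LYP-D3(BJ)/def2-SVP. As for the bonds, by bond order is meant the Wiberg bond order in the IAO basis, by charge the IAO charge.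

Take C9-C7 and O8-C1 on the climb: at 26% of the stretch of the path in which the bonds change the electronic energy at B3LYP-D3(BJ)/def2-SVP in the gas phase is 23.6 kcal/mol above the minimum at the reactant end of the path, with C9-C7 at 2.27 Å (bond order 0.20), O8-C1 at 1.53 Å (0.81).

Where does the transition state lie? The transition state comes at 42% of the stretch of the path in which the bonds change. The blind forecast that the transition state would be early holds: judged by how far the bond changes have come at the transition state, 37% on average (under 40% early, over 60% late), the transition state is early; the per cent of the stretch says where it lies on the way, which is another measure.

How high is it? The climb comes out as a barrier of 31.2 kcal/mol in electronic energy above the minimum at the reactant end of the path at ωB97M-V/def2-TZVP//B3LYP-D3(BJ)/def2-SVP in the gas phase. On the path itself, the calculation has a barrier of 26.6 kcal/mol in electronic energy above the minimum at the reactant end of the path at B3LYP-D3(BJ)/def2-SVP in the gas phase. The blind forecast of 31.0 kcal/mol for the barrier in electronic energy above the minimum at the reactant end of the path at B3LYP-D3(BJ)/def2-SVP in the gas phase was 4.4 kcal/mol too high.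

And do C9-C7 and O8-C1 change together or one after the other? C9-C7 reaches half of its change at 46% of the stretch of the path in which the bonds change, and O8-C1 reaches half of its change at 53% of that stretch. The blind forecast that O8-C1 would change before C9-C7 along the path is one that the numbers lean against: they put C9-C7 ahead, though not by enough on every measure for a firm call. Turning to the course of the path as a whole, the forecast that the path would run in one stage holds: the path runs in one stage.

Then return to C9-C7 and O8-C1: at 96% of the stretch of the path in which the bonds change the electronic energy at B3LYP-D3(BJ)/def2-SVP in the gas phase is 5.5 kcal/mol below the minimum at the reactant end of the path, with C9-C7 at 1.56 Å (bond order 0.94), O8-C1 at 2.29 Å (0.06).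

The point at 96% of that stretch is not the path's end: its energy stands 19.7 kcal/mol above the minimum at the product end of the path. The step shows a reaction energy of -25.2 kcal/mol in electronic energy between the minima at the two ends of the path at B3LYP-D3(BJ)/def2-SVP in the gas phase.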